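`[cH:11]1[c:1]([c:6](-[c:4]2n[nH]n[n:2]2)ccc1)-[c:3]1[c:9](c2cc(Cn3c(C(=O)O)c(nc3CCCC)Cl)ccc2[o:5]1)[C:8](F)(F)[F:10]`

The part that moves is the C1-C3 bond, which joins a phenyl ring to the furan ring of a benzofuran.

`[cH:11]1[c:1]([c:6](-[c:4]2n[nH]n[n:2]2)ccc1)-[c:3]1[c:9](c2cc(Cn3c(C(=O)O)c(nc3CCCC)Cl)ccc2[o:5]1)[C:8](F)(F)[F:10]`

The motion is a biaryl-type turn through the plane. You asked how tall the barrier to this turn is, and a calculation gives the answer. OrbMol v2 (a neural network potential) supplied both geometries and energies. Of the four atoms beside the axis, C9 bears a trifluoromethyl group, O5 is bare, C6 bears an aryl ring and C11 bears a hydrogen. In the flat form C6 lines up with O5, and C11 with C9. Only this passage was computed, not the one that brings C6 past C9.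

Given only the drawing and the motion, the forecaster first reasoned that the trifluoromethyl group and the tetrazole could not comfortably share a plane, so the rings had to start strongly twisted. The five-membered ring splayed its substituents outward and some conjugation favoured partial flattening, which led the forecaster to a twist short of perpendicular. In this passage, the forecaster judged, H11 had to squeeze past the trifluoromethyl fluorines, and that was taken as the main cost, while the tetrazole went past the small O5. The tetrazole was pictured staying almost perpendicular to its phenyl ring, its face rather than its nitrogen lone pairs meeting the oxygen, with a tilt of the ring relieving the remaining repulsion between the lone pairs on O5 and N2. Splaying of the angles at C3, C1 and C9, rotation of the trifluoromethyl group and regained conjugation in the flat form were counted on to absorb much of the strain. The butyl imidazole part lay far away and was set aside, and the forecaster committed to a moderate barrier.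

Now the calculation, beginning with the shape along the path. At the top of the barrier the twist about C1-C3 comes to 0°; it is about 65° in the starting form and about 55° in the final form. For the twist at the start the guess was 60°, about 5° too narrow. The dihedral angle C6-C1-C3-C9 measures 180° at the top of the barrier. The angle C6-C1-C3 moves from 121° through 122° at the top of the barrier to 122°. Where C6 passes O5, C4···O5 closes to 2.58 Å at the top of the barrier. Where C11 passes C9, the nearest approach is H11···F10 at 2.25 Å. C6-C4 turns as well on the way, and C9-C8 turns as well on the way. The potential aims to copy ωB97M-V/def2-TZVPD.

Next come the energies along that same path. Numbers mean gas-phase electronic energy, measured from the starting form, save where noted. The turn costs a 7.0 kcal/mol barrier in electronic energy. The barrier is that of a single starting conformer. The same passage carries a free energy barrier of 8.0 kcal/mol at 298 K (low modes after Grimme). The end minus the start comes to 0.4 kcal/mol in electronic energy, and the two count as level. The free energy of the step at 298 K comes to 0.2 kcal/mol. On the barrier in electronic energy the forecaster named 8.0 kcal/mol, which is 1.0 kcal/mol too high.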